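The groups on and next to the reacting atoms can be read from the step as drawn: `C[C:6]1(C)[CH:4]=[CH:8][C:1](c2ccoc2)=[CH:5][S:9]1>>C[C:6](C)=[CH:4]/[CH:8]=[C:1](/c1ccoc1)[CH:5]=[S:9]`.

The step drawn here, read from left to right, is a six-electron ring opening of a 2H-thiopyran, in which the bond from sulfur to the saturated ring carbon breaks, to an open-chain thiocarbonyl compound with a cis middle double bond.

Which groups sit at the bond that breaks? C6 carries two methyl groups besides its ring bonds to C4 and S9. S9 is bonded only to C6 and C5.

What sits on the other ring atoms? C5 bears one hydrogen, and so do C4 and C8. C1 bears a furan ring, attached through a furan carbon that has no bond to the furan oxygen.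

What is the molecule on the left? It is a six-membered ring of S9, C6, C4, C8, C1 and C5, with double bonds between C4 and C8 and between C1 and C5.

What is the molecule on the right? It is an open chain with S9 at one end, where C5 and S9 form a thioaldehyde group, and C6 with its two methyl groups at the other.

Which bonds are gone, and which are new? S9-C6 breaks. S9-C5 rises to a double bond. C6-C4 rises to a double bond. C8-C1 rises to a double bond. C4-C8 drops to a single bond. C1-C5 drops to a single bond.

One set of geometries, optimised at B3LYP-D3(BJ)/def2-SVP, serves both levels; a reaction energy is the difference between the reactant and the product, each at its lowest located minimum; the energies are electronic, in the gas phase. The reaction energy of this step is 9.2 kcal/mol at B3LYP/def2-SVP, 12.7 kcal/mol at B3LYP-D3(BJ)/def2-SVP, a shift of +3.5 kcal/mol. For this class (290 counted steps), the median shift is +2.7 kcal/mol, with eight of ten between +1.4 kcal/mol and +4.0 kcal/mol; this step, one of those counted, lies inside that span. Given a further step of the class, add 2.7 kcal/mol to its reaction energy at B3LYP/def2-SVP to estimate the one at B3LYP-D3(BJ)/def2-SVP; the margin is 1.3 kcal/mol, that span's farthest reach from its median; it is the shift's spread that the margin measures: how near either level comes to the true value is another matter. This step by the rule: 9.2 kcal/mol plus 2.7 kcal/mol comes to 11.9 kcal/mol; the value computed at B3LYP-D3(BJ)/def2-SVP is 12.7 kcal/mol, a gap of 0.8 kcal/mol, inside the margin. On the same geometries the more reliable ωB97M-V/def2-TZVP gives this step a reaction energy of +19.8 kcal/mol.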